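`Fc1c(F)c(F)c([N:7]=[N+:3]=[N-:4])c(F)c1F.C[C:8]#[C:6]Br`

The bonds to be made are N7-C8 and N4-C6, in the reaction `Fc1c(F)c(F)c([N:7]=[N+:3]=[N-:4])c(F)c1F.C[C:8]#[C:6]Br>>C[c:8]1[n:7](-c2c(F)c(F)c(F)c(F)c2F)[n:3][n:4][c:6]1Br`. No bond on the drawing breaks. As drawn, from left to right, this step is a 1,3-dipolar cycloaddition of an azide to an alkyne.

What are the two molecules? The azide is `[N-]=[N+]=Nc1c(F)c(F)c(F)c(F)c1F`, a chain of three nitrogen atoms carried on a six-membered carbon ring. The alkyne is `CC#CBr`, a chain of three carbon atoms with a bromine atom at one end.

Which nitrogen atom is which? N7 is the nitrogen bonded directly to a carbon of the ring. N3 stands in the middle of the chain and bears the formal positive charge. N4 is the terminal nitrogen and bears the formal negative charge.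

What else does the azide carry? Its ring has five fluorine atoms, one on each ring carbon apart from the carbon bonded to N7. Two of these fluorine atoms sit on the ring carbons directly next to that carbon.

What sits on the alkyne carbons? C8 bears the methyl group and C6 bears the bromine atom. A triple bond joins these two carbon atoms, and each of them has one substituent.

Which end meets which? N7, the nitrogen with the fluorinated ring on it, bonds to C8, the carbon with the methyl group. N4, the nitrogen with no substituent, bonds to C6, the carbon with the bromine atom.

What does the product look like? It is `C[c:8]1[c:6](Br)[n:4][n:3][n:7]1-c1c(F)c(F)c(F)c(F)c1F`, with a new five-membered ring of three nitrogen atoms and two carbon atoms. Around this ring the atoms run N7, N3, N4, C6, C8, and C8 closes back onto N7. The fluorinated ring stays on N7, the methyl group stays on C8 and the bromine atom stays on C6. N3 and N4 carry no substituent.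

And the bonds that were there from the start? C8-C6 is drawn as a triple bond in the alkyne and stands as a ring bond in the product. N3-N4 is drawn as a double bond in the azide and likewise stands as a ring bond in the product.

A bond's progress is the share made of its change in Wiberg bond order from end to end of the path; the energies, electronic, in the gas phase, at B3LYP-D3(BJ)/def2-SVP, count from the complex of the two partners. 22.2 kcal/mol is the barrier, -64.0 kcal/mol the reaction energy. At the saddle point N7-C8 measures 2.29 Å (bond order 0.22) and N4-C6 measures 2.15 Å (bond order 0.30).

21%: so far, on the mean, the two forming bonds have come at the saddle point; over 204 steps of the class, computed alike, the median is 22%, and the middle eight tenths run from 21% to 24%: this step lies at the lower edge of that span, within a point of its end. Of these steps the half with a reaction energy of -66.6 kcal/mol or under has its saddle points at a median of 21%, the other half at 22%: within a point of each other: in this class the two halves do not part; this step is of the less downhill half. From class to class: of the 167 classes computed alike, the third whose median reaction energies are the most downhill (-107.9 kcal/mol to -35.0 kcal/mol) has its classes' saddle points at a median of 26%, the middle third 39%, the third at the uphill end (-7.8 kcal/mol to +38.4 kcal/mol) 51%; this step's class, at -66.6 kcal/mol, is of the first third; for related steps textbooks know this direction, the more downhill the earlier the saddle point, as the Hammond postulate. Eight of ten or more of the steps of this step's class keep within 2 points of its median; allow for as much on a next step of the class.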